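`CCC=[C:4]=[O:1].CC(C)(C)[CH:5]=[C:8]=O`

Take the two ketenes and look at what sits on or next to each reacting atom. In one partner, C4 is the central carbon, doubly bonded to O1, and its other neighbour is a carbon that carries an ethyl group. In the other partner, C8 is the central carbon, and its neighbour C5 bears a tert-butyl group and one hydrogen. You can follow all of these atoms through the reaction as drawn: `CCC=[C:4]=[O:1].CC(C)(C)[CH:5]=[C:8]=O>>CC/C=[C:4]1\[O:1][C:8](=O)[C@H:5]1C(C)(C)C`. The step drawn here, read from left to right, is a [2+2] cycloaddition of two ketenes to a 4-alkylidene beta-lactone (the diketene type).

So what must change? Read the right-hand side and you find a four-membered ring. Its ring atoms are C4, O1, C8 and C5. C5-C4 is a new bond, and C8-O1 is a new bond. C5-C8 drops to a single bond, and C4-O1 drops to a single bond. The double bond from C4 to the carbon with the ethyl group stands outside the ring, and C8 still has its carbonyl oxygen.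

What would you expect from these structures alone? The forecaster reasoned that C5 would be the nucleophilic end of its ketene. It thought that C4 would be the electrophilic site of the other ketene. The forecaster concluded that the attack of C5 on C4 should be the opening event. It reasoned that this attack would leave an enolate-like oxygen at O1 and an acylium-like centre at C8. The forecaster pictured the closure of O1 onto C8 as a fast collapse of these complementary charges, coming only after the barrier was passed. It expected a path in two stages through one saddle point, and it expected that saddle point to be central. The forecaster also reasoned that the tert-butyl group on C5 would raise the cost of bringing C5 close to C4.

Now to the calculation. Unless something else is named, an energy here is an electronic energy at B3LYP-D3(BJ)/def2-SVP in the gas phase, and a barrier is counted from the complex of the two partners. Charges are IAO charges and bond orders are Wiberg bond orders in the IAO basis.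

You have two contacts to watch, C5-C4 and C8-O1. Where do they stand on the climb? At 24% of the stretch of the path in which the bonds change the electronic energy at B3LYP-D3(BJ)/def2-SVP in the gas phase is 18.8 kcal/mol above the complex of the two partners, with C5-C4 at 2.10 Å (bond order 0.27), C8-O1 at 2.60 Å (0.05).

Where does the transition state lie? The transition state comes at 43% of the stretch of the path in which the bonds change. The blind forecast that the transition state would be central does not hold: judged by how far the bond changes have come, the transition state is early. Which of the two contacts has come further at that point? At the transition state, C5-C4 is further along than C8-O1.

How high is the pass? The calculation finds a barrier in electronic energy above the complex of the two partners at B3LYP-D3(BJ)/def2-SVP in the gas phase that comes to 23.4 kcal/mol. Beside it stands a barrier in electronic energy above the complex of the two partners at ωB97M-V/def2-TZVP//B3LYP-D3(BJ)/def2-SVP in the gas phase that comes to 23.2 kcal/mol. The height: the blind forecast of 27.0 kcal/mol for the barrier in electronic energy above the complex of the two partners at B3LYP-D3(BJ)/def2-SVP in the gas phase was 3.6 kcal/mol too high.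

What about the timing of the two new bonds? C5-C4 is half changed at 38% of the stretch of the path in which the bonds change, and C8-O1 is half changed at 70% of that stretch. The blind forecast that C5-C4 would change before C8-O1 along the path holds: along the path C5-C4 changes before C8-O1. As for the shape of the path, the forecast that the path would run in two stages does not hold: the path runs in one stage.

Now turn to the close of the stretch and look at the same two contacts once more. What do you find there? At 98% of the stretch of the path in which the bonds change the electronic energy at B3LYP-D3(BJ)/def2-SVP in the gas phase is 8.3 kcal/mol below the complex of the two partners, with C5-C4 at 1.52 Å (bond order 0.96), C8-O1 at 1.44 Å (0.91). The point at 98% of that stretch is not the path's end: its energy stands 19.4 kcal/mol above the minimum at the product end of the path. For the whole step, the calculation gives a reaction energy in electronic energy between the minima at the two ends of the path at B3LYP-D3(BJ)/def2-SVP in the gas phase that comes to -27.7 kcal/mol.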